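What changes in the ring closure `CC(C)(C)[N+:2](=[CH2:9])[O-:5].FC(F)C[C:4]#[CH:7]>>CC(C)(C)[N:2]1[CH2:9][CH:7]=[C:4](CC(F)F)[O:5]1` when the difluoromethyl group on the alkyne partner gives way to the fluoro group of `CC(C)(C)[N+:2](=[CH2:9])[O-:5].FC[C:4]#[CH:7]>>CC(C)(C)[N:2]1[CH2:9][CH:7]=[C:4](CF)[O:5]1`?

The ring of five atoms in which the bonds change is C9, N2, O5, C4 and C7. Two bonds form in it, C9-C7 and O5-C4. C9-N2 drops to a single bond, and the triple bond C7-C4 becomes a double bond. O5 and the methylene end C9 belong to `C=[N+]([O-])C(C)(C)C`, the partner that both members share, while C4 and C7 are the two carbons of the alkyne.

The alkyne of the difluoromethyl member is `[CH:7]#[C:4]CC(F)F`, and that of the fluoro member is `[CH:7]#[C:4]CF`. Both carry a methylene carbon on C4, and in both C7 is the terminal carbon with its hydrogen. The two differ on that methylene carbon alone: it holds a difluoromethyl group in one member and a fluorine atom in the other. C4 gains a bond to O5, the methylene carbon stands next to C4, and the changed group sits on that methylene carbon, outside the ring.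

Four questions are open. How high is the barrier in each member? Where on the path does the transition state stand? How far have the two new bonds come, and how evenly? Where does each member end?

For the energies, unless the sentence names something else, read every energy as electronic energy at ωB97M-V/def2-TZVP on geometries from B3LYP-D3(BJ)/def2-SVP in the gas phase and every barrier as measured from the separated molecules. Turning to the height of the step, from the difluoromethyl member to the fluoro member the barrier in electronic energy above the separated molecules at ωB97M-V/def2-TZVP//B3LYP-D3(BJ)/def2-SVP in the gas phase goes down by 1.2 kcal/mol, from 10.8 kcal/mol to 9.6 kcal/mol.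

Next comes the transition state of each member. For its bonds, the bond orders are of Wiberg's kind, in the IAO basis, at B3LYP-D3(BJ)/def2-SVP. On its place along the path, the transition state is early in both members.

O5-C4 closes at the carbon next to the changed site, and C9-C7 closes at the terminal carbon of the alkyne. The bond to ask about now is O5-C4, then C9-C7, then the balance between them. The two members are about the same in the mean share of their change in bond order that the two forming bonds have made, the share of its change in bond order that C9-C7 has made, the share of its change in bond order that O5-C4 has made and the synchronicity, all at the transition state.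

The step ends in the five-membered ring `CC(C)(C)[N:2]1[CH2:9][CH:7]=[C:4](CC(F)F)[O:5]1` for the difluoromethyl member and `CC(C)(C)[N:2]1[CH2:9][CH:7]=[C:4](CF)[O:5]1` for the fluoro member, with N2 and O5 still bonded to each other. On the energy of that ending, the reaction energy in electronic energy between the separate, relaxed molecules of the two sides at ωB97M-V/def2-TZVP//B3LYP-D3(BJ)/def2-SVP in the gas phase for the difluoromethyl member, -52.4 kcal/mol, and that for the fluoro member, -52.0 kcal/mol, are about the same.

A last pair of barriers stands beside the two already given: the barrier in electronic energy above the separated molecules at B3LYP-D3(BJ)/def2-SVP in the gas phase for the difluoromethyl member, 4.1 kcal/mol, and that for the fluoro member, 4.5 kcal/mol, are about the same.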